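In `C[C:7](C)=[C:8]=O`, C7 carries two methyl groups and is doubly bonded to C8, and C8 has only its oxygen as a further partner. In `CCC(C)=[C:9]=[O:5]`, C9 is doubly bonded to O5 on one side; on the other it is doubly bonded to a carbon that bears a methyl group and an ethyl group. The step joins them: `C[C:7](C)=[C:8]=O.CCC(C)=[C:9]=[O:5]>>CC/C(C)=[C:9]1/[C:7](C)(C)[C:8](=O)[O:5]1`. Reading the two sides against each other, C7-C9 forms and C8-O5 forms, so a four-membered ring of C7, C8, O5 and C9 appears in the product. C7-C8 drops to a single bond, and C9-O5 drops to a single bond. C7 ends up with both methyl groups on a ring carbon, while the carbon with the methyl and ethyl groups stays outside the ring, doubly bonded to C9.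

As drawn, from left to right, this step is a [2+2] cycloaddition of two ketenes to a 4-alkylidene beta-lactone (the diketene type).

The saddle point and the minima on both sides were optimised at B3LYP-D3(BJ)/def2-SVP, and each further level discussed in this case is a single point on those geometries. Two questions are open. How high is the barrier at each level? And how far does each number stand from the one at the level of the geometry? For what follows, energies are given in electronic energy at B3LYP-D3(BJ)/def2-SVP in the gas phase, unless something else is named, and a barrier is counted from the separated molecules.

The optimised structures themselves give a barrier in electronic energy above the separated molecules at B3LYP-D3(BJ)/def2-SVP in the gas phase that comes to 21.2 kcal/mol. The opening single point yields a barrier in electronic energy above the separated molecules at B3LYP-D3(BJ)/def2-TZVP//B3LYP-D3(BJ)/def2-SVP in the gas phase that comes to 24.1 kcal/mol. A change of name in the method brings a barrier in electronic energy above the separated molecules at PBE0-D3(BJ)/def2-TZVP//B3LYP-D3(BJ)/def2-SVP in the gas phase that comes to 20.3 kcal/mol. The next entry in the series is a barrier in electronic energy above the separated molecules at ωB97M-V/def2-TZVP//B3LYP-D3(BJ)/def2-SVP in the gas phase that comes to 23.1 kcal/mol. The series closes with a barrier in electronic energy above the separated molecules at M06-2X/6-311+G(d,p)//B3LYP-D3(BJ)/def2-SVP in the gas phase that comes to 22.7 kcal/mol.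

Now the energy of the whole step, from the two ketenes to the ring. The optimised minima return a -35.3 kcal/mol reaction energy in electronic energy between the separate, relaxed molecules of the two sides at B3LYP-D3(BJ)/def2-SVP in the gas phase. Single points on them supply a -28.9 kcal/mol reaction energy in electronic energy between the separate, relaxed molecules of the two sides at B3LYP-D3(BJ)/def2-TZVP//B3LYP-D3(BJ)/def2-SVP in the gas phase. The series continues with a -38.0 kcal/mol reaction energy in electronic energy between the separate, relaxed molecules of the two sides at PBE0-D3(BJ)/def2-TZVP//B3LYP-D3(BJ)/def2-SVP in the gas phase. Next stands a -36.7 kcal/mol reaction energy in electronic energy between the separate, relaxed molecules of the two sides at ωB97M-V/def2-TZVP//B3LYP-D3(BJ)/def2-SVP in the gas phase. The last entry is a -34.8 kcal/mol reaction energy in electronic energy between the separate, relaxed molecules of the two sides at M06-2X/6-311+G(d,p)//B3LYP-D3(BJ)/def2-SVP in the gas phase.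

This discussion names no level as the right one; it concerns this one saddle point. What remains is the distance of each barrier from the number at the level of the geometry, taken in the same order. In electronic energy in the gas phase, the change from B3LYP-D3(BJ)/def2-SVP to B3LYP-D3(BJ)/def2-TZVP//B3LYP-D3(BJ)/def2-SVP raises the barrier, counted from the separated molecules, by 2.9 kcal/mol. For the next level, in electronic energy in the gas phase, the change from B3LYP-D3(BJ)/def2-SVP to PBE0-D3(BJ)/def2-TZVP//B3LYP-D3(BJ)/def2-SVP moves the barrier, counted from the separated molecules, by 0.9 kcal/mol, which counts as about the same. The series continues: in electronic energy in the gas phase, the change from B3LYP-D3(BJ)/def2-SVP to ωB97M-V/def2-TZVP//B3LYP-D3(BJ)/def2-SVP raises the barrier, counted from the separated molecules, by 1.9 kcal/mol. Finally, in electronic energy in the gas phase, the change from B3LYP-D3(BJ)/def2-SVP to M06-2X/6-311+G(d,p)//B3LYP-D3(BJ)/def2-SVP raises the barrier, counted from the separated molecules, by 1.5 kcal/mol.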